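The reactant `C[c:8]1[nH][n:7][c:1](O)[c:5]1N` is a five-membered ring of three carbons and two adjacent nitrogens. C8 carries a methyl group and is joined to the ring nitrogen that bears a hydrogen. That nitrogen is joined to N7. C1 carries a hydroxyl group and stands between N7 and C5, and C5 carries an amino group and is joined to C8. In the product `C[C@:8]12N[N:7]1[C:1](O)=[C:5]2N` a new bond C8-N7 forms across the ring. C8, N7 and the hydrogen-bearing nitrogen then make up a three-membered ring, which shares the new bond with a four-membered ring of C8, N7, C1 and C5. No bond breaks. C8 ends with four single bonds and becomes a stereocentre, and the product is drawn with one double bond, between C1 and C5.

From the structures alone the forecaster reasoned that the step would be costly on several counts. It reasoned that the cyclic delocalisation of the reactant would be given up, and that two small fused rings would have to be paid for in exchange. The hydroxyl and amino groups were thought to help the reactant rather than the product. The forecaster concluded that the transition state should look like the product and should therefore come late. Since only one bond forms, the forecaster expected a steady climb over a single transition state in one continuous stage. The barrier was expected to reflect all these costs added up.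

Two conventions come before the numbers. For the energies, what follows is electronic energy at B3LYP-D3(BJ)/def2-SVP in the gas phase wherever nothing else is named, with each barrier counted from the minimum at the reactant end of the path. For the bonding, the bond orders are of Wiberg's kind, in the IAO basis and the charges are IAO charges.

How high is the climb? The top of the path corresponds to a 102.3 kcal/mol barrier in electronic energy above the minimum at the reactant end of the path at B3LYP-D3(BJ)/def2-SVP in the gas phase. On the same geometries the second method yields a 97.0 kcal/mol barrier in electronic energy above the minimum at the reactant end of the path at ωB97M-V/def2-TZVP//B3LYP-D3(BJ)/def2-SVP in the gas phase. On the height, the blind forecast of 72.0 kcal/mol for the barrier in electronic energy above the minimum at the reactant end of the path at B3LYP-D3(BJ)/def2-SVP in the gas phase lies 30.3 kcal/mol under the calculated value.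

Where on the path does this top stand? In the calculation, the transition state comes at 24% of the stretch of the path in which the bonds change. At the saddle point the reacting atoms C8 and N7 form a ring of three atoms with the bridging nitrogen. The blind forecast that the transition state would be late does not hold: judged by how far the bond changes have come, the transition state is central.

The quantity to watch beyond the top is the distance between C8 and N7, with its bond order. Midway through the stretch, at 50% of the stretch of the path in which the bonds change the electronic energy at B3LYP-D3(BJ)/def2-SVP in the gas phase is 98.8 kcal/mol above the minimum at the reactant end of the path, with C8-N7 at 1.76 Å (bond order 0.68). What remains to look at is the end of the stretch, where the small ring should be compared with its drawn form in the product. There, at 97% of that stretch the energy is 87.2 kcal/mol, with C8-N7 at 1.54 Å (bond order 0.87). As to the form of the path as a whole, the blind forecast that the path would run in one stage holds: the path has a single stage.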